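The bonds to be broken in `N#Cc1cccc([C@:8]23O[C@H:2]([CH:3]=[CH:4]2)[C:9](C(F)(F)F)=[C:7]3C(F)(F)F)c1>>N#Cc1cccc(-[c:8]2o[cH:2][c:9](C(F)(F)F)[c:7]2C(F)(F)F)c1.[CH:4]#[CH:3]` are C8-C4 and C2-C3; every other change is a change of order between atoms that stay bonded. The step drawn here, read from left to right, is a retro-Diels-Alder loss of an alkyne from a 7-oxanorbornadiene to a furan. The reactant is a bicyclic molecule with C8 and C2 as its two bridgeheads. Three bridges link them: the ring oxygen, the two-carbon unit of C4 and C3, and the two-carbon unit of C7 and C9. C8 is bonded to C4 and C7, and C2 is bonded to C3 and C9. The carbon skeleton alone is a six-membered ring, and the oxygen closes two five-membered rings, one through C3 and C4, the other through C7 and C9. The bridge of C3 and C4 is a double bond with one hydrogen on each carbon. The bridge of C7 and C9 is also a double bond, and each of these two carbons bears a trifluoromethyl group. C2 bears a hydrogen. C8 bears a phenyl ring with a cyano group in the meta position. As C8-C4 and C2-C3 break, the unit of C3 and C4 leaves as ethyne, and C3-C4 becomes a triple bond. In the ring that stays, C8-C7 and C9-C2 rise to double bonds, and C7-C9 drops to a single bond. The furan ring of oxygen, C8, C7, C9 and C2 is new; it holds the aryl group on C8, a trifluoromethyl group on each of C7 and C9, and a hydrogen on C2. On geometries from B3LYP-D3(BJ)/def2-SVP throughout: electronic energies in the gas phase, with barriers from the reactant at its lowest located minimum. At B3LYP-D3(BJ)/def2-SVP this step's barrier is 34.3 kcal/mol, at B3LYP-D3(BJ)/def2-TZVP 33.1 kcal/mol: a move by -1.2 kcal/mol. The class's own record, 153 steps computed alike: a median move of -1.6 kcal/mol, eight of ten from -2.4 kcal/mol to -1.2 kcal/mol: this step lies at the upper edge of that span. For a next step of this class computed alike: add the class's median to the barrier at B3LYP-D3(BJ)/def2-SVP and allow for 0.8 kcal/mol: so near the sum came to the barrier at B3LYP-D3(BJ)/def2-TZVP in eight of ten or more of these steps. For this step the sum is 32.7 kcal/mol and the barrier at B3LYP-D3(BJ)/def2-TZVP 33.1 kcal/mol: 0.4 kcal/mol apart, within the allowance.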